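Which bonds between the labelled atoms have to be made and broken in `COC(OC)/[CH:8]=[CH:2]\[CH:3]=[CH:9]/[CH:4]=[C:1]=O>>COC(OC)[C@@H:8]1[CH:2]=[CH:3][CH:9]=[CH:4][C:1]1=O`, and how high is the barrier of that step in two kinds of calculation?

The step drawn here, read from left to right, is a six-electron ring closure of a dienylketene to a cyclohexa-2,4-dienone.

One bond has to be made: C1-C8 forms, between the central carbon of the ketene and the terminal carbon of the diene. No bond has to break; no atom leaves and none arrives, and reactant and product are isomers. The reactant is an open chain of six carbons, running C8, C2, C3, C9, C4, C1, with the oxygen on C1. Double bonds stand at C2-C8, C9-C3 and C1-C4, and single bonds at C3-C2 and C4-C9. C1 carries C4 and the oxygen, to which it is doubly bonded. C2, C3, C9 and C4 each bear one hydrogen and nothing else beyond the chain. C8 bears one hydrogen and the dimethoxymethyl group, the sole substituent on the chain. As drawn, the C9-C3 double bond is cis, with C2 and C4 on one side of it; the C2-C8 double bond is cis too, with C3 and the dimethoxymethyl group on one side.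

The other five changes are changes of bond order. C1-C4 drops to a single bond. C9-C3 drops to a single bond. C2-C8 drops to a single bond. C3-C2 rises to a double bond, and C4-C9 rises to a double bond. The new ring of the product has six members, closed by C1-C8; C1 is now a ketone carbon, and C8 is a tetrahedral stereocentre that holds its hydrogen and the dimethoxymethyl group.

Electronic energies in the gas phase, barriers from the reactant at its lowest located minimum; both levels on geometries from B3LYP-D3(BJ)/def2-SVP.

At M06-2X/def2-TZVP this step's barrier is 19.0 kcal/mol, at ωB97M-V/def2-TZVP 18.3 kcal/mol: a move by -0.7 kcal/mol.

Among the 83 steps of its class computed alike the median move is -0.7 kcal/mol; between -1.1 kcal/mol and -0.4 kcal/mol lie eight of ten: this step lies inside that span.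

Add the class's median to a barrier at M06-2X/def2-TZVP: in eight of ten or more of these steps the sum lay within 0.4 kcal/mol of the barrier at ωB97M-V/def2-TZVP; on a next step of the class allow for as much.

For this step too the sum came within the allowance: 18.3 kcal/mol, 0.0 kcal/mol from its barrier at ωB97M-V/def2-TZVP; with nothing added the two barriers lie 0.7 kcal/mol apart; this step is itself among the 83 steps counted.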